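As drawn, the nitrile oxide `[O-:1][N+:4]#[C:7]c1ccc(F)cc1` bears a fluorophenyl ring on C7, with N4 and O1 attached beyond it, and the alkene `C/[CH:6]=[CH:3]/C` bears one methyl group on C3 and one on C6. The step for the methyl member is drawn as `Fc1ccc([C:7]#[N+:4][O-:1])cc1.C/[CH:6]=[CH:3]/C>>C[C@@H:6]1[C:7](c2ccc(F)cc2)=[N:4][O:1][C@H:3]1C`. C7-C6 and O1-C3 form, and a five-membered ring closes through O1, N4, C7, C6 and C3. C6-C3 drops to a single bond. C7-N4 is drawn triple in the nitrile oxide and double in the product. The second member keeps the nitrile oxide and the methyl group on C3, and its alkene is `C/[CH:3]=[CH:6]/C(F)(F)F`. The one change is on C6, where a trifluoromethyl group replaces the methyl group. The varied group stands directly on an atom that gains a bond, and that atom is the partner of the dipole carbon C7.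

From the structures alone, the forecaster reasoned that the main orbital interaction would run from the highest occupied orbital of the dipole to the lowest empty orbital of the alkene. It reasoned that a trifluoromethyl group would pull electron density out of the double bond and lower that empty orbital. It expected C6 to become a better site for the carbon end of the dipole, mistaking that carbon for the nucleophilic end, which in a nitrile oxide is the oxygen. The methyl member should have a poorer orbital match. The forecaster expected the inductive effect to outweigh any cost from the size of the group near the aryl ring. The forecaster expected the trifluoromethyl member to have the lower barrier, and it guessed a figure for the gap.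

Energies are given in electronic energy at ωB97M-V/def2-TZVP//B3LYP-D3(BJ)/def2-SVP in the gas phase, unless something else is named, and a barrier is counted from the separated molecules. The blind forecast that the trifluoromethyl member would have the lower barrier holds: the barrier in electronic energy above the separated molecules at ωB97M-V/def2-TZVP//B3LYP-D3(BJ)/def2-SVP in the gas phase for the methyl member, 14.7 kcal/mol, is higher than that for the trifluoromethyl member, 13.0 kcal/mol. On the size of the effect, the blind forecast of 1.5 kcal/mol for the gap by which the trifluoromethyl member would lie below the other, both barriers taken in electronic energy above the separated molecules at ωB97M-V/def2-TZVP//B3LYP-D3(BJ)/def2-SVP in the gas phase, came out 0.2 kcal/mol too small, which counts as a hit. In the calculation, the barrier in electronic energy above the separated molecules at ωB97M-V/def2-TZVP//B3LYP-D3(BJ)/def2-SVP in the gas phase of the trifluoromethyl member lies 1.7 kcal/mol below that of the methyl member.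

What do the two transition states look like? The group that changed stands on C6. The bond to ask about is C7-C6, and then O1-C3 on the neighbouring alkene carbon. By bond order is meant the Wiberg bond order in the IAO basis, at B3LYP-D3(BJ)/def2-SVP. For these two forming bonds, the two members are about the same in the mean share of their change in bond order that the two forming bonds have made, the share of its change in bond order that C7-C6 has made and the share of its change in bond order that O1-C3 has made, all at the transition state. Along the path as a whole, the transition state is early in both members. How evenly the two bonds change is a separate question, and here the calculation sets the members apart: the synchronicity at the transition state of the trifluoromethyl member, 0.95, is larger than that at the transition state of the methyl member, 0.86.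

The path ends at the ring products `C[C@@H]1ON=C(c2ccc(F)cc2)[C@H]1C` and `C[C@H]1ON=C(c2ccc(F)cc2)[C@@H]1C(F)(F)F`. For these two end points, the reaction energy in electronic energy between the separate, relaxed molecules of the two sides at ωB97M-V/def2-TZVP//B3LYP-D3(BJ)/def2-SVP in the gas phase for the trifluoromethyl member, -49.8 kcal/mol, is higher than that for the methyl member, -51.1 kcal/mol. For comparison with the gap given above, the barrier in electronic energy above the separated molecules at B3LYP-D3(BJ)/def2-SVP in the gas phase for the methyl member, 9.9 kcal/mol, is higher than that for the trifluoromethyl member, 8.3 kcal/mol.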